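Let us begin with what the forecaster sees: structures on a board, and no computed number at all. We draw the same thing for ourselves: `C[C:5]#[N+:4][CH2-:6].CC[C:1]#[C:2]C>>CC[C:1]1=[C:2](C)[CH2:6][N:4]=[C:5]1C`.

The step drawn here, read from left to right, is a 1,3-dipolar cycloaddition of a nitrile ylide to an alkyne.

Partner A is `[CH2-:6][N+:4]#[C:5]C`, which bears N4, C5 and C6, and partner B is `C[C:2]#[C:1]CC`, which bears C1 and C2. Reading the drawing, C1 carries the ethyl group and C2 the methyl group. C5 carries a methyl group, C6 is the methylene end, and N4 stands between the two with its formal positive charge. Two bonds form, C5-C1 and C6-C2. The product is drawn with a five-membered ring. In that product the link between C1 and C2 is drawn as a double bond, and so is the link between N4 and C5.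

Now the forecaster's thinking, in its own order. It reasoned that a nitrile ylide should be very reactive, but that an alkyne with only alkyl groups would offer no electronic help. The forecaster argued that counting free energy would add the cost of bringing two molecules together on top of the electronic barrier. The forecaster expected long contacts at both forming bonds. It reasoned that a nonpolar alkyne should keep the two distances close, with C5-C1 the shorter because the dipole would have to bend at C5. The forecaster judged that making two new bonds from a high-energy dipole would be strongly exergonic, so it expected an early transition state.

Now we turn to the calculation and go to the saddle point. The optimised structure has C5-C1 measuring 2.44 Å at the transition state. For this contact, the forecast of 2.28 Å for C5-C1 came out 0.16 Å too short. The other new bond shows C6-C2 measuring 2.51 Å. The forecast of 2.38 Å for C6-C2 came out 0.13 Å too short, which counts as a hit. Side by side, C5-C1 at the transition state, 2.44 Å, is shorter than C6-C2, 2.51 Å. For scale we write down C5-C1 measuring 1.49 Å at the product end of the path and C6-C2 measuring 1.51 Å.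

Next come the electrons, and for them the charges are IAO charges and the bond orders are of Wiberg's kind, in the IAO basis, at B3LYP-D3(BJ)/def2-SVP. On the board the forming bonds get a bond order of 0.20 for C5-C1 at the transition state and a bond order of 0.20 for C6-C2. On the old bonds we note a bond order of 2.58 for C1-C2 and a bond order of 1.45 for C6-N4. The saddle point also has a synchronicity of 0.98 at the transition state, and at the transition state, C6-C2 and C5-C1 are about equally far along. The path has a single stage. The two forming bonds have made 19% of their change in bond order on average at the transition state. The blind forecast that the transition state would be early holds: this is an early transition state.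

What moves between the partners? Partner A has given up 0.10 e of charge at the transition state, and partner B has taken up 0.10 e of charge at the transition state. We check the frontier orbitals as well. The gap from the HOMO of partner A to the LUMO of partner B at B3LYP-D3(BJ)/def2-SVP, 6.6 eV, and the gap from the HOMO of partner B to the LUMO of partner A at B3LYP-D3(BJ)/def2-SVP, 6.6 eV, are about the same.

We come to the energies now, and here the level is ωB97M-V/def2-TZVP//B3LYP-D3(BJ)/def2-SVP in the gas phase, energies are told in free energy (low modes after Grimme, 1 atm) and a barrier is measured from the separated molecules, save where something else is named. We begin with the price of reshaping the two partners: the electronic distortion energy of partner B at B3LYP-D3(BJ)/def2-SVP in the gas phase, 8.3 kcal/mol, is smaller than that of partner A, 10.7 kcal/mol. Against that stands an electronic interaction energy of -10.1 kcal/mol between the two distorted partners at the transition state at B3LYP-D3(BJ)/def2-SVP in the gas phase. On the board, the 10.7 kcal/mol of electronic energy to distort partner A, the 8.3 kcal/mol of electronic energy to distort partner B and the electronic interaction energy of -10.1 kcal/mol between them add up to the barrier of 8.9 kcal/mol in electronic energy above the separated molecules at B3LYP-D3(BJ)/def2-SVP in the gas phase.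

Across the whole step, the calculation has a reaction energy of -75.0 kcal/mol at ωB97M-V/def2-TZVP//B3LYP-D3(BJ)/def2-SVP in the gas phase, in free energy (low modes after Grimme, 1 atm), between the separate, relaxed molecules of the two sides.

That leaves the climb itself, and we write it out level by level: on the geometries optimised at B3LYP-D3(BJ)/def2-SVP, the saddle point's and those of the minima on both sides, the barrier in free energy (low modes after Grimme, 1 atm) above the separated molecules in the gas phase comes to 22.3 kcal/mol at B3LYP-D3(BJ)/def2-SVP, 22.6 kcal/mol at M06-2X/6-31G(d), 21.5 kcal/mol at PBE0-D3(BJ)/def2-SVP, 22.8 kcal/mol at PBE0-D3(BJ)/def2-TZVP and 24.9 kcal/mol at ωB97M-V/def2-TZVP. The blind forecast of 23.0 kcal/mol for the barrier in free energy (low modes after Grimme, 1 atm) above the separated molecules at ωB97M-V/def2-TZVP//B3LYP-D3(BJ)/def2-SVP in the gas phase came out 1.9 kcal/mol too low, which counts as a hit.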